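The first thought on seeing the structures goes to the bonds that must change: `CO[c:8]1[cH:6][cH:2]o[cH:4]1.Fc1ccccc1C[CH:9]=[O:3]>>CO[C:8]1=[CH:6][C@@H:2]2O[C@H:4]1[O:3][C@@H:9]2Cc1ccccc1F`. As drawn, from left to right, this step is a hetero-Diels-Alder reaction of a diene with a heterodienophile. Partner A is `CO[c:8]1[cH:6][cH:2]o[cH:4]1`, which bears C2, C4, C6 and C8, and partner B is `[O:3]=[CH:9]Cc1ccccc1F`, which bears O3 and C9. The methoxy group stands on C8, and C2 and C4 flank the ring oxygen. C2-C9 and C4-O3 are the two bonds that form. C9-O3 drops to a single bond, and C6-C8 rises to a double bond.

The forecaster judged that a carbonyl group would be a strongly polarised dienophile. The two forming bonds should therefore be unequally advanced. The forecaster reasoned that the methoxy group and the ring oxygen would push density toward the diene termini. C2 should then act as a nucleophilic carbon and attack the electrophilic carbonyl carbon C9. C2-C9 should be fairly short at the transition state, and C4-O3 should stay long, with O3 only loosely associated with C4. The forecaster assumed that the furan ring would have to give up its aromatic stabilisation. It reasoned that an unactivated aldehyde would be a weak dienophile. Both points should push the barrier up. The forecaster concluded that the transition state would be central, since C2-C9 should be only partly formed and C4-O3 should still be long. It guessed one figure for the barrier and one length for each forming bond.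

The path itself comes next. The reaction runs on the endo path, and at the transition state the reacting atoms form a ring of six atoms. Along the path the bonds change in one stage. The saddle point on this path has a single imaginary frequency of 490i cm-1. C2-C9 makes up 55% of the stretching of the two forming bonds in the imaginary mode, and C4-O3 makes up 45% of the stretching of the two forming bonds in the imaginary mode.

The energies need a convention: here the level is ωB97M-V/def2-TZVP//B3LYP-D3(BJ)/def2-SVP in the gas phase, energies are told in electronic energy and a barrier is measured from the separated molecules, save where something else is named. How high is the climb? A first answer is a barrier of 19.5 kcal/mol at B3LYP-D3(BJ)/def2-SVP in the gas phase, in electronic energy, above the separated molecules. The figure for the convention just named is a barrier of 22.8 kcal/mol at ωB97M-V/def2-TZVP//B3LYP-D3(BJ)/def2-SVP in the gas phase, in electronic energy, above the separated molecules; the blind forecast of 24.0 kcal/mol for the barrier in electronic energy above the separated molecules at ωB97M-V/def2-TZVP//B3LYP-D3(BJ)/def2-SVP in the gas phase was 1.2 kcal/mol too high, which counts as a hit. For the step as a whole, the calculation arrives at a -5.4 kcal/mol reaction energy at ωB97M-V/def2-TZVP//B3LYP-D3(BJ)/def2-SVP in the gas phase, in electronic energy, between the separate, relaxed molecules of the two sides.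

Bending the two molecules into their shapes at the saddle point has a price. The electronic distortion energy of partner B at B3LYP-D3(BJ)/def2-SVP in the gas phase, 23.0 kcal/mol, is smaller than that of partner A, 30.9 kcal/mol. Between the two partners acts an electronic interaction energy of -34.5 kcal/mol between the two distorted partners at the transition state at B3LYP-D3(BJ)/def2-SVP in the gas phase. Which pair of frontier orbitals lies closer? The gap from the HOMO of partner B to the LUMO of partner A at B3LYP-D3(BJ)/def2-SVP, 7.2 eV, is larger than the gap from the HOMO of partner A to the LUMO of partner B at B3LYP-D3(BJ)/def2-SVP, 5.1 eV. Charge and bond order now need a definition: by bond order is meant the Wiberg bond order in the IAO basis, by charge the IAO charge, at B3LYP-D3(BJ)/def2-SVP. Across the forming bonds, partner A has given up 0.32 e of charge at the transition state, and partner B has taken up 0.32 e of charge at the transition state.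

The geometry comes next, one forming bond at a time. The new carbon-carbon bond ends at C2-C9 at 1.57 Å at the product end of the path. The optimised saddle point has C2-C9 at 1.84 Å at the transition state; the forecast of 2.05 Å for C2-C9 was 0.21 Å too long. The new carbon-oxygen bond ends at C4-O3 at 1.45 Å at the product end of the path. The same saddle point has C4-O3 at 2.03 Å at the transition state; the forecast of 2.35 Å for C4-O3 was 0.32 Å too long.

Bond orders show how far the electrons have moved. The ring bonds carry a bond order of 1.51 for C6-C8, a bond order of 1.18 for C2-C6 and a bond order of 1.20 for C8-C4. The carbonyl bond stands at a bond order of 1.32 for C9-O3. The bond order of C2-C9 at the transition state, 0.62, is larger than that of C4-O3, 0.36. C2-C9 has covered 66% of the way to its product bond order at the transition state, and C4-O3 has covered 39% of the way to its product bond order. The two forming bonds have made 53% of their change in bond order on average. On the position of the saddle point along the path, the blind forecast that the transition state would be central holds: the transition state is central.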